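Look first at what sits on the reacting atoms. The furan `CO[c:4]1[cH:3][cH:8]o[cH:5]1` carries a methoxy group on C4, next to the ring terminus C5, while the other terminus, C8, has only hydrogen and neighbours C3. In the alkene `C/[CH:2]=[CH:9]/[N+](=O)[O-]` the methyl group stands on C2 and the nitro group on C9. Which bonds must change? C8-C2 forms and C5-C9 forms, C8-C3 drops to a single bond, C4-C5 drops to a single bond, C2-C9 drops to a single bond, and C3-C4 rises to a double bond. The reacting atoms make a ring of six at the transition state, in the exo shape, and the product is `COC1=C[C@@H]2O[C@H]1[C@@H]([N+](=O)[O-])[C@@H]2C`, with the ring oxygen as a bridge.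

What would you say about the energies with no computer at hand? The forecaster reasoned that the methoxy group pushes electron density into the furan, and that the nitro group pulls density out of the alkene. It reasoned that C2 should be the electrophilic end, while C5 should be the nucleophilic terminus. The forecaster judged the joining of C5 to C9 to be the poorer pairing, so the climb was expected to be pushed up somewhat. For the reaction energy, the forecaster argued that the furan would give up the special stability of its ring, so the release of energy should stay limited.

Now you need a convention: energies are given in electronic energy at ωB97M-V/def2-TZVP//B3LYP-D3(BJ)/def2-SVP in the gas phase, unless something else is named, and a barrier is counted from the separated molecules. How high is the climb at the saddle point? The calculation finds a barrier in electronic energy above the separated molecules at ωB97M-V/def2-TZVP//B3LYP-D3(BJ)/def2-SVP in the gas phase that comes to 17.8 kcal/mol. The blind forecast of 19.0 kcal/mol for the barrier in electronic energy above the separated molecules at ωB97M-V/def2-TZVP//B3LYP-D3(BJ)/def2-SVP in the gas phase came out 1.2 kcal/mol too high, which counts as a hit. For the product side, the blind forecast of -13.0 kcal/mol for the reaction energy in electronic energy between the separate, relaxed molecules of the two sides at ωB97M-V/def2-TZVP//B3LYP-D3(BJ)/def2-SVP in the gas phase came out 6.8 kcal/mol too high.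

What do other levels give on the same geometries? Side by side, the barrier in electronic energy above the separated molecules in the gas phase, always with the saddle point and the minima on both sides as optimised at B3LYP-D3(BJ)/def2-SVP, comes to 14.1 kcal/mol at B3LYP-D3(BJ)/def2-SVP, 13.0 kcal/mol at B3LYP-D3(BJ)/6-31G(d), 13.6 kcal/mol at M06-2X/6-31G(d), 13.5 kcal/mol at PBE0-D3(BJ)/def2-TZVP and 17.8 kcal/mol at ωB97M-V/def2-TZVP. Against the geometry's own level, in electronic energy in the gas phase, the change from B3LYP-D3(BJ)/def2-SVP to B3LYP-D3(BJ)/6-31G(d)//B3LYP-D3(BJ)/def2-SVP lowers the barrier, counted from the separated molecules, by 1.1 kcal/mol. Next, in electronic energy in the gas phase, the change from B3LYP-D3(BJ)/def2-SVP to M06-2X/6-31G(d)//B3LYP-D3(BJ)/def2-SVP moves the barrier, counted from the separated molecules, by 0.5 kcal/mol, which counts as about the same. Then, in electronic energy in the gas phase, the change from B3LYP-D3(BJ)/def2-SVP to PBE0-D3(BJ)/def2-TZVP//B3LYP-D3(BJ)/def2-SVP moves the barrier, counted from the separated molecules, by 0.6 kcal/mol, which counts as about the same. And the medium? For acetonitrile, going from the gas phase to the SMD (solvation model based on density) continuum model of acetonitrile at B3LYP-D3(BJ)/def2-SVP, in electronic energy, moves the barrier, counted from the separated molecules, by 0.5 kcal/mol, which counts as about the same. For toluene, going from the gas phase to the SMD (solvation model based on density) continuum model of toluene at B3LYP-D3(BJ)/def2-SVP, in electronic energy, moves the barrier, counted from the separated molecules, by 0.2 kcal/mol, which counts as about the same.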